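`C[C@H:9]1[S:1][CH:4]=[C:2]1C(F)F`

A methyl group and one hydrogen sit on C9, a difluoromethyl group sits on the adjacent C2, and one hydrogen sits on C4, in the step `C[C@H:9]1[S:1][CH:4]=[C:2]1C(F)F>>C/[CH:9]=[C:2](\C(F)F)[CH:4]=[S:1]`. As drawn, from left to right, this step is a four-electron ring opening of a 2H-thiete. The reactant, `C[C@H:9]1[S:1][CH:4]=[C:2]1C(F)F`, is a four-membered ring of one sulfur and three carbon atoms, with one carbon-carbon double bond in the ring. Within it, S1 links C9 and C4, and C4 is double-bonded to C2. The product, `C/[CH:9]=[C:2](/[CH:4]=[S:1])C(F)F`, is an open-chain unsaturated thioaldehyde. S1-C9 breaks. S1-C4 rises to a double bond, and this carbon-sulfur double bond is the thioaldehyde group. C2-C9 rises to a double bond, with the methyl group and the difluoromethyl group drawn cis across it. C4-C2 drops to a single bond. C9, a stereocentre in the reactant, is an alkene carbon in the product. The two levels differ in how the energy is computed, not in the structures: the geometries are those of B3LYP-D3(BJ)/def2-SVP; reaction energies are differences between the reactant and the product, each at its lowest located minimum; all energies are electronic energies in the gas phase. From M06-2X/def2-TZVP to ωB97M-V/def2-TZVP this step's reaction energy goes from -2.9 kcal/mol to -1.5 kcal/mol: a shift of +1.4 kcal/mol. Within the class, over 106 counted steps, the shift has its median at +1.4 kcal/mol; +0.6 kcal/mol to +2.1 kcal/mol holds eight of ten; this step, one of those counted, lies inside that span. As to a further step of the class, add 1.4 kcal/mol to the value at M06-2X/def2-TZVP, and the result estimates that step's reaction energy at ωB97M-V/def2-TZVP, give or take 0.8 kcal/mol, as far as that span reaches from the median; the margin is on the shift between the two levels alone, not on how accurate either level is; the margin, 0.8 kcal/mol, is more than half of the median's 1.4 kcal/mol: the rule tells which way the reaction energy shifts rather than by how much. Worked on this step, -2.9 kcal/mol plus 1.4 kcal/mol makes -1.5 kcal/mol: the value at ωB97M-V/def2-TZVP, to the tenth; taken over unchanged, the value at M06-2X/def2-TZVP would lie 1.4 kcal/mol from the one at ωB97M-V/def2-TZVP.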